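Bonds to make and break, by label, in `C/[N:9]=[N+:4](\C)[N-:7]C(=O)C(F)(F)F.FC(F)[C:6]#[CH:5]>>C[N:9]1[N:4](C)[N:7](C(=O)C(F)(F)F)[C:6](C(F)F)=[CH:5]1`: none breaks, and N9-C5 and N7-C6 form. As drawn, from left to right, this step is a 1,3-dipolar cycloaddition of an azimine to an alkyne.

The azimine `C/[N:9]=[N+:4](\C)[N-:7]C(=O)C(F)(F)F` is an open chain of three nitrogens. N9, at one end of the chain, carries a methyl group and is drawn with a double bond to N4. N4, the middle nitrogen, carries the second methyl group and the formal plus charge. N7, at the other end, carries the formal minus charge and a trifluoroacetyl group, attached through its carbonyl carbon, which also holds a carbon with three fluorines on it. The two end nitrogens, N9 and N7, are the ones that take on new partners; N4 receives no new bond.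

The alkyne `FC(F)[C:6]#[CH:5]` has three carbons. C5 is the terminal alkyne carbon, with one hydrogen on it. C6 is the inner alkyne carbon, and it carries a difluoromethyl group, a carbon with one hydrogen and two fluorines. C5-C6 is the triple bond.

The product `C[N:9]1[N:4](C)[N:7](C(=O)C(F)(F)F)[C:6](C(F)F)=[CH:5]1` is a five-membered ring of N9, N4, N7, C6 and C5: three nitrogens in a row and two carbons. N9-N4 drops to a single bond. C5-C6 is drawn as a double bond in the product, the one double bond in the ring. The product drawing has no formal charges, and N4 there has three single bonds, to N9, N7 and its methyl group.

The structures are the gas-phase ones throughout, and a solvent model is laid on them in single-point calculations; all barriers rest on electronic energies from B3LYP-D3(BJ)/def2-SVP; a barrier is counted from the separated molecules. From the gas phase to a conductor-like polarizable continuum model of acetonitrile this step's barrier goes from 2.2 kcal/mol to 7.8 kcal/mol: the change of medium shifts the barrier by +5.6 kcal/mol. Across the 406 steps counted in this class, the shift of the barrier has +3.6 kcal/mol as its median and +1.4 kcal/mol to +5.9 kcal/mol as the span of eight in ten; this step, itself counted, lies within that span. Should a further step of the class come up, add 3.6 kcal/mol to its barrier in the gas phase to estimate the one in the conductor-like model of acetonitrile, plus or minus 2.3 kcal/mol, the span's greatest distance from the median; what the margin covers is the shift's spread among the counted steps, not a model's error; with 2.3 kcal/mol of margin on 3.6 kcal/mol, eight cases of ten share the sign of the shift, while its size runs from +1.4 kcal/mol to +5.9 kcal/mol. Worked through for this step, 2.2 kcal/mol plus 3.6 kcal/mol equals 5.8 kcal/mol; the barrier computed in the conductor-like model of acetonitrile is 7.8 kcal/mol, so that 2.0 kcal/mol lies between the two, inside the margin; the barrier in the gas phase, left as it is, lies 5.6 kcal/mol from the value computed in the conductor-like model of acetonitrile.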